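How high is the barrier in the ring of this compound?

`[O:3]=[C:9](c1ccccc1)[N:5]1[CH2:7][CH2:1][CH:8]([CH2:4]N(C)Cc2ccc(cc2)Cl)[CH2:6][CH2:2]1`

On the drawing, the moving part is the saturated ring C6-C2-N5-C7-C1-C8, closed by the bond C8-C6. Coordinates and energies are those of OrbMol v2, a neural network potential. N5 carries the benzoyl group through C9, and C8 carries C4, which leads to a tertiary amine bearing a methyl group and a chlorobenzyl group. What happens here is a piperidine ring passing out of its chair. The chair is the one in which C4 on C8 is axial. Whether this chair is the lower of the two was not computed. From the chair the ring goes over to a twist-boat.

The forecaster started from N5, reasoning that its lone pair was shared with the benzoyl carbonyl, which held that end of the ring flatter and took away some of the torsion to be paid there. From an ordinary chair-to-twist barrier in a saturated carbon ring, the forecaster therefore shaved a little off. The starting chair also looked like the poorer one, with C4 on C8 in gauche contact with axial hydrogens across the ring, though the flattened nitrogen end softened this. Much of that stored strain seemed likely to go as C8 moved and C4 swung to a roughly pseudo-equatorial place in the twist-boat, which pulled down the end energy and part of the barrier. The benzoyl group was pictured as staying roughly conjugated with N5, its phenyl ring turned out of the amide plane, and following the ring passively, with its contacts to C2 and C7 hardly changing. The side chain, with its amine and chlorobenzyl group, was thought likely to lose a little folded dispersion contact, a small cost against the gain. A twist-boat normally sits well above a chair, and the forecaster let the amide flattening and the axial relief bring that gap down and set the barrier somewhat below the ordinary figure.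

Now the calculation. The potential mimics ωB97M-V with def2-TZVPD. In the chair the total pucker of the ring is 0.55 Å, at the top 0.58 Å, in the twist-boat 0.76 Å. The departure from flat about N5-C9 measures about 10° at the top. The scale is gas-phase electronic energy, from the starting form. The computation gives a 6.5 kcal/mol barrier. A single starting conformer underlies the barrier. The guess for the barrier, 8.5 kcal/mol, ended up 2.0 kcal/mol too high. The step ends 2.4 kcal/mol above its start. The guess for end minus start, 3.2 kcal/mol, lay 0.8 kcal/mol too high. The path also gives 4.1 kcal/mol for the reverse step. The step ends short of the opposite chair, which was not calculated.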